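The forecaster had only the drawing: the structures, the bonds marked to change, the level and the medium, and no number from any calculation. A chemist planning a route starts from much the same sketch.

Here is the step: `CS[C:6](=[S:3])[O:7][C@H:4](C(F)(F)F)[CH2:8][N+](=O)[O-]>>CS[C:6]([SH:3])=[O:7].O=[N+]([O-])/[CH:8]=[CH:4]/C(F)(F)F`.

The step drawn here, read from left to right, is a Chugaev elimination.

Read the left side atom by atom. C6 carries a methylthio group, a double bond to S3 and a single bond to O7. O7 links on to C4, and C4 bears the trifluoromethyl group and one hydrogen. C8 sits next to C4 and bears the nitro group and two hydrogens, one of them H8. The right side shows two separate molecules: one has the former H8 on S3, and the other has an alkene between C8 and C4. H8-S3 forms, H8-C8 breaks and C4-O7 breaks. C8-C4 rises to a double bond, O7-C6 rises to a double bond and C6-S3 drops to a single bond. The atoms S3, H8, C8, C4, O7 and C6 make up a ring of six atoms at the transition state.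

The forecaster reasoned that the nitro group on C8 would make H8 markedly acidic. It reasoned that the hydrogen transfer to S3 should therefore run ahead of the carbon-oxygen cleavage. The forecaster thought the trifluoromethyl group on C4 would discourage positive charge at that carbon. It concluded that both groups would push the same way, toward a short H8-S3 distance and a moderately stretched C4-O7 bond. The forecaster expected the acidic hydrogen and the conjugated alkene product to keep the barrier down. It judged that a well-developed hydrogen transfer and a lagging carbon-oxygen cleavage would balance, and that the transition state would be central.

Now to the energies. The level is ωB97M-V/def2-TZVP//B3LYP-D3(BJ)/def2-SVP in the gas phase, the energies are given in electronic energy and a barrier is counted from the reactant at its lowest located minimum, unless something else is named. Over the whole step the calculation has a reaction energy of 12.7 kcal/mol at ωB97M-V/def2-TZVP//B3LYP-D3(BJ)/def2-SVP in the gas phase, in electronic energy, between the separate, relaxed molecules of the two sides. The computed path carries a 41.9 kcal/mol barrier at ωB97M-V/def2-TZVP//B3LYP-D3(BJ)/def2-SVP in the gas phase, in electronic energy, above the reactant at its lowest located minimum. The blind forecast of 27.0 kcal/mol for the barrier in electronic energy above the reactant at its lowest located minimum at ωB97M-V/def2-TZVP//B3LYP-D3(BJ)/def2-SVP in the gas phase came out 14.9 kcal/mol too low.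

Next comes the geometry of the saddle point, one bond at a time. The optimised structure has H8-S3 at 1.57 Å at the transition state, set against H8-S3 at 1.35 Å at the product end of the path. The blind forecast of 1.62 Å for H8-S3 at the transition state came out 0.05 Å too long, which counts as a hit. The old bond to the migrating hydrogen goes from H8-C8 at 1.09 Å at the reactant end of the path to H8-C8 at 1.45 Å at the transition state. On the oxygen side the path runs from C4-O7 at 1.42 Å at the reactant end of the path to C4-O7 at 1.82 Å at the transition state. The forecast of 1.88 Å for C4-O7 came out 0.06 Å too long, which counts as a hit.

That leaves the look of the saddle point. For this question, by bond order is meant the Wiberg bond order in the IAO basis, by charge the IAO charge, at B3LYP-D3(BJ)/def2-SVP. The three bonds in play carry an H8-S3 bond order of 0.56 at the transition state, an H8-C8 bond order of 0.36 and a C4-O7 bond order of 0.47. Around the ring the remaining bonds stand at a C8-C4 bond order of 1.29 and an O7-C6 bond order of 1.43, beside a C6-S3 bond order of 1.28. H8-S3 has covered 57% of the way to its product bond order, and H8-C8 has covered 60% of the way to its product bond order. C4-O7 has covered 49% of the way to its product bond order. At the transition state, H8-C8 and H8-S3 are about equally far along. The three forming and breaking bonds have made 56% of their change in bond order on average at the transition state. The saddle point carries a synchronicity of 0.94 at the transition state. Along the path the bonds change in one stage. The blind forecast that the transition state would be central holds: the saddle point is central.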